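Look at `C=C[CH:2]([N:5]=[C:6]=O)[C:4](C)=O>>C=C/[CH:2]=[N:5]\[C:6](=O)[C:4](C)=O`: you have to make C6-C4 and you have to break C4-C2. By its class are meant the steps of two public data sets, computed anew, that share its pattern of bonds formed, broken and changed in order between the same elements. Now take the reactant `C=C[CH:2]([N:5]=[C:6]=O)[C:4](C)=O` apart with me. What is C2? It is a saturated carbon with four different neighbours: one hydrogen, a vinyl group, the nitrogen N5 and the carbonyl carbon C4. And what is N5? It is the nitrogen of an isocyanate group, doubly bonded to C6, and C6 carries a double bond to its oxygen as well. C4 belongs to an acetyl group: it bears a methyl group and a carbonyl oxygen, and its remaining bond goes to C2. You now have a chain that runs from C2 through N5 to C6, with the acetyl group at one end of it. Where does that group have to go? To the other end, to C6. Which bonds change besides the two you started with? Both bonds to N5 do: C2-N5 rises to a double bond, and C6-N5 drops to a single bond. Which atoms take part? C2, N5, C6 and C4. At the saddle point these reacting atoms form a ring of four atoms. What do you find at the far end of the path? The product `C=C/[CH:2]=[N:5]\[C:6](=O)[C:4](C)=O` is an imine, with the vinyl group and the hydrogen still on C2. New in it is the link between two carbonyl carbons: C6 now bears its oxygen, N5 and the acetyl group. The geometries come from B3LYP-D3(BJ)/def2-SVP; the barriers, electronic energies in the gas phase, count from the minimum at the reactant end of the path. Between B3LYP/def2-SVP and B3LYP-D3(BJ)/def2-SVP this step's barrier moves by -1.2 kcal/mol: from 74.2 kcal/mol to 73.0 kcal/mol. Of its class 135 steps are computed alike: for them that move has a median of -0.6 kcal/mol, and eight of ten lie between -1.4 kcal/mol and +0.3 kcal/mol: this step lies inside that span. Add the class's median to a barrier at B3LYP/def2-SVP: in eight of ten or more of these steps the sum lay within 0.9 kcal/mol of the barrier at B3LYP-D3(BJ)/def2-SVP; on a next step of the class allow for as much. For this step the sum is 73.6 kcal/mol and the barrier at B3LYP-D3(BJ)/def2-SVP 73.0 kcal/mol: 0.6 kcal/mol apart, within the allowance; without the median added the miss is 1.2 kcal/mol; this step is one of the 135 steps counted.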